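Two bonds have to be made in `CC[C:8]#[N+:9][N-:4]C.C[Si](C)(C)[C:2]#[CH:5]>>CC[c:8]1[n:9][n:4](C)[cH:5][c:2]1[Si](C)(C)C`: C8-C2 and N4-C5. No bond has to break outright. C8-N9 and C2-C5 are triple bonds in the drawing, and in the product both stand inside a ring of five atoms: C8, N9, N4, C5 and C2. I check the substituents next. The ethyl group stays on C8, the methyl group stays on N4 and the trimethylsilyl group stays on C2, while C5 keeps its hydrogen. As drawn, from left to right, this step is a 1,3-dipolar cycloaddition of a nitrile imine to an alkyne. At the saddle point the reacting atoms form a ring of five atoms. I pin down the geometries now: the saddle point and the minima on both sides were optimised at B3LYP-D3(BJ)/def2-SVP. Every other level I look at is a single point on those geometries. Two questions stand open. How high is the barrier at each level? And how far does each barrier lie from the one at the geometry's own level? I will go through the levels one at a time and note the reaction energy at each.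

The level here is B3LYP-D3(BJ)/def2-SVP in the gas phase and the kind of energy electronic energy, save where another is named; a barrier is measured from the separated molecules. I start with the barrier, and it comes out as a 2.4 kcal/mol barrier at B3LYP-D3(BJ)/def2-SVP in the gas phase, in electronic energy, above the separated molecules. For the whole step, from the two molecules to the ring, I write down a -107.2 kcal/mol reaction energy at B3LYP-D3(BJ)/def2-SVP in the gas phase, in electronic energy, between the separate, relaxed molecules of the two sides.

Now I stay on the same basis set and take B3LYP/def2-SVP. On those same geometries I get a 10.6 kcal/mol barrier at B3LYP/def2-SVP//B3LYP-D3(BJ)/def2-SVP in the gas phase, in electronic energy, above the separated molecules. Going from B3LYP-D3(BJ)/def2-SVP to B3LYP/def2-SVP//B3LYP-D3(BJ)/def2-SVP, in electronic energy in the gas phase, raises the barrier, counted from the separated molecules, by 8.2 kcal/mol. The whole step now stands at a -98.1 kcal/mol reaction energy at B3LYP/def2-SVP//B3LYP-D3(BJ)/def2-SVP in the gas phase, in electronic energy, between the separate, relaxed molecules of the two sides.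

Next I change the basis set and take B3LYP-D3(BJ)/6-31G(d). Going from B3LYP-D3(BJ)/def2-SVP to B3LYP-D3(BJ)/6-31G(d)//B3LYP-D3(BJ)/def2-SVP, in electronic energy in the gas phase, lowers the barrier, counted from the separated molecules, by 1.1 kcal/mol. I need two zeros here: the separated molecules and the complex of the two partners. Counted each way, the calculation has a 1.3 kcal/mol barrier at B3LYP-D3(BJ)/6-31G(d)//B3LYP-D3(BJ)/def2-SVP in the gas phase, in electronic energy, above the separated molecules and a 7.5 kcal/mol barrier at B3LYP-D3(BJ)/6-31G(d)//B3LYP-D3(BJ)/def2-SVP in the gas phase, in electronic energy, above the complex of the two partners. One caution: in a basis of this size each partner borrows the other's basis functions once the two are close, which lowers the complex and the transition state by a few kcal/mol against the separated molecules (basis-set superposition). For the whole step I note a -106.6 kcal/mol reaction energy at B3LYP-D3(BJ)/6-31G(d)//B3LYP-D3(BJ)/def2-SVP in the gas phase, in electronic energy, between the separate, relaxed molecules of the two sides.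

I hold on to that basis set and move to another functional, M06-2X/6-31G(d). What I get for the climb is a 4.4 kcal/mol barrier at M06-2X/6-31G(d)//B3LYP-D3(BJ)/def2-SVP in the gas phase, in electronic energy, above the separated molecules. Going from B3LYP-D3(BJ)/def2-SVP to M06-2X/6-31G(d)//B3LYP-D3(BJ)/def2-SVP, in electronic energy in the gas phase, raises the barrier, counted from the separated molecules, by 2.0 kcal/mol. The ring product here comes with a -111.9 kcal/mol reaction energy at M06-2X/6-31G(d)//B3LYP-D3(BJ)/def2-SVP in the gas phase, in electronic energy, between the separate, relaxed molecules of the two sides.

One level remains, M06-2X/def2-TZVP. The ring product now comes with a -104.4 kcal/mol reaction energy at M06-2X/def2-TZVP//B3LYP-D3(BJ)/def2-SVP in the gas phase, in electronic energy, between the separate, relaxed molecules of the two sides. The climb to the saddle point is a 7.4 kcal/mol barrier at M06-2X/def2-TZVP//B3LYP-D3(BJ)/def2-SVP in the gas phase, in electronic energy, above the separated molecules. Going from B3LYP-D3(BJ)/def2-SVP to M06-2X/def2-TZVP//B3LYP-D3(BJ)/def2-SVP, in electronic energy in the gas phase, raises the barrier, counted from the separated molecules, by 5.0 kcal/mol.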